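Two small molecules stand on the left of the arrow. In `C[C@@H:7]([OH:5])C1CCC1` the carbon C7 carries a methyl group, a cyclobutyl ring, the hydroxyl group made of O5 and H5, and the hydrogen H7. In `[CH2:1]=[N:4]C` the carbon C1 is a methylene end, double-bonded to N4, and N4 bears a methyl group. With labels, the whole step reads `C[C@H:7](C1CCC1)[OH:5].C[N:4]=[CH2:1]>>C[C:7](C1CCC1)=[O:5].C[NH:4][CH3:1]`. Two bonds form, H7-C1 and H5-N4, and two break, H7-C7 and O5-H5. C7-O5 rises to a double bond, and C1-N4 drops to a single bond. As drawn, from left to right, this step is an uncatalysed transfer of two hydrogens from an alcohol to an imine.

From these structures the forecaster reasoned that H7 would travel to C1 as a hydride-like hydrogen. H5 should move to N4 as a proton. The forecaster thought that no metal or acid stood by to polarize the imine or to hold the partners in place. Two bonds would have to stretch while two new ones formed, and the forecaster judged such a neutral double transfer costly. For the overall energy, the forecaster reasoned that turning the alcohol into the ketone would cost energy. Saturating the carbon-nitrogen double bond of the imine should release somewhat more, and the forecaster concluded that the step would run downhill on balance.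

For the heights that follow, unless something else is named, an energy here is an electronic energy at ωB97M-V/def2-TZVP on geometries from B3LYP-D3(BJ)/def2-SVP in the gas phase and a barrier is counted from the separated molecules. Between the two sides the calculation places a barrier of 26.7 kcal/mol in electronic energy above the separated molecules at ωB97M-V/def2-TZVP//B3LYP-D3(BJ)/def2-SVP in the gas phase. As to the height of the saddle point, the blind forecast of 35.0 kcal/mol for the barrier in electronic energy above the separated molecules at ωB97M-V/def2-TZVP//B3LYP-D3(BJ)/def2-SVP in the gas phase lies 8.3 kcal/mol over the calculated value.

A second zero lies at the complex of the two partners, where the calculation finds a barrier of 34.4 kcal/mol in electronic energy above the complex of the two partners at ωB97M-V/def2-TZVP//B3LYP-D3(BJ)/def2-SVP in the gas phase. Counted from the complex of the two partners the barrier in electronic energy at B3LYP-D3(BJ)/def2-SVP in the gas phase is 11.2 kcal/mol higher than counted from the separated molecules. One caution: in a basis of this size each partner borrows the other's basis functions once the two are close, which lowers the complex and the transition state by a few kcal/mol against the separated molecules (basis-set superposition).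

Next comes the method, on one unchanged set of structures. One set of structures, the saddle point and the minima on both sides as optimised at B3LYP-D3(BJ)/def2-SVP, gives a barrier in electronic energy above the separated molecules in the gas phase of 16.1 kcal/mol at B3LYP-D3(BJ)/def2-SVP, 23.9 kcal/mol at B3LYP/6-31G(d), 18.1 kcal/mol at B3LYP-D3(BJ)/6-31G(d), 24.1 kcal/mol at ωB97X-D/6-311+G(d,p) and 26.7 kcal/mol at ωB97M-V/def2-TZVP. The same values can also be read against the level of the geometries, as three shifts. Set against B3LYP-D3(BJ)/def2-SVP, B3LYP/6-31G(d)//B3LYP-D3(BJ)/def2-SVP raises the barrier, counted from the separated molecules, by 7.8 kcal/mol; both barriers are in electronic energy in the gas phase. Likewise, set against B3LYP-D3(BJ)/def2-SVP, B3LYP-D3(BJ)/6-31G(d)//B3LYP-D3(BJ)/def2-SVP raises the barrier, counted from the separated molecules, by 2.0 kcal/mol; both barriers are in electronic energy in the gas phase. In the same way, set against B3LYP-D3(BJ)/def2-SVP, ωB97X-D/6-311+G(d,p)//B3LYP-D3(BJ)/def2-SVP raises the barrier, counted from the separated molecules, by 8.0 kcal/mol; both barriers are in electronic energy in the gas phase.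

The last thing varied is the medium, through four continuum treatments, two for each of two solvents. In the first, the barrier, counted from the separated molecules, rises by 1.5 kcal/mol on the way from the gas phase into a conductor-like polarizable continuum model of acetonitrile, at B3LYP-D3(BJ)/def2-SVP, in electronic energy. In the second, the barrier, counted from the separated molecules, moves by 0.9 kcal/mol on the way from the gas phase into the SMD (solvation model based on density) continuum model of acetonitrile, at B3LYP-D3(BJ)/def2-SVP, in electronic energy: the two values count as about the same. The third concerns the other solvent, and there the barrier, counted from the separated molecules, moves by 0.9 kcal/mol on the way from the gas phase into a conductor-like polarizable continuum model of toluene, at B3LYP-D3(BJ)/def2-SVP, in electronic energy: the two values count as about the same. In the fourth, the barrier, counted from the separated molecules, moves by 0.4 kcal/mol on the way from the gas phase into the SMD (solvation model based on density) continuum model of toluene, at B3LYP-D3(BJ)/def2-SVP, in electronic energy: the two values count as about the same.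

The step leads to its products. The path ends with a -8.3 kcal/mol reaction energy in electronic energy between the minima at the two ends of the path at ωB97M-V/def2-TZVP//B3LYP-D3(BJ)/def2-SVP in the gas phase. The geometry's own level gives a -8.2 kcal/mol reaction energy in electronic energy between the minima at the two ends of the path at B3LYP-D3(BJ)/def2-SVP in the gas phase. The separated molecules show a -11.5 kcal/mol reaction energy in electronic energy between the separate, relaxed molecules of the two sides at ωB97M-V/def2-TZVP//B3LYP-D3(BJ)/def2-SVP in the gas phase. The blind forecast of -7.0 kcal/mol for the reaction energy in electronic energy between the separate, relaxed molecules of the two sides at ωB97M-V/def2-TZVP//B3LYP-D3(BJ)/def2-SVP in the gas phase lies 4.5 kcal/mol over the calculated value.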